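`CC(=O)[CH:3]=[N+:9]=[N-:6].C[C:2]#[C:1]Br>>CC(=O)[C@@H:3]1[N:9]=[N:6][C:1](Br)=[C:2]1C`

`COC(=O)[CH:3]=[N+:9]=[N-:6].C[C:2]#[C:1]Br>>COC(=O)[C@@H:3]1[N:9]=[N:6][C:1](Br)=[C:2]1C`

Each of the two reactions drawn here, read from left to right, is a 1,3-dipolar cycloaddition of a diazo compound to an alkyne.

The single change between the two structures is the group on C3, an atom that gains a bond in the reaction: an acetyl group in the acetyl member, a methoxycarbonyl group in the methoxycarbonyl member. In both, a carbonyl carbon is bonded to C3; it carries a methyl group in the acetyl member and a methoxy group in the methoxycarbonyl member. Each diazo compound has C3, which also bears one hydrogen, joined by a double bond to N9, and N9 joined to the terminal N6; as drawn, N9 has a positive formal charge and N6 a negative one. The partner in both members is an alkyne whose triple bond C2-C1 has a methyl group on C2 and a bromine atom on C1. In both reactions two bonds form, C3-C2 and N6-C1, and none breaks. C3-N9 drops to a single bond, and C2-C1 drops to a double bond. Each product is a ring of five atoms, in the sequence C3, N9, N6, C1, C2, with a double bond between N9 and N6. C3 carries the hydrogen and the acetyl or methoxycarbonyl group, C2 the methyl group and C1 the bromine atom.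

Which barrier is the lower is said only for gaps over 1.0 kcal/mol; every barrier below is an electronic energy in the gas phase; for either member a barrier is the height above the separated molecules; each structure is the one optimised at B3LYP-D3(BJ)/def2-SVP, whatever the level of its energy.

At B3LYP-D3(BJ)/def2-SVP one finds a barrier of 15.7 kcal/mol for the acetyl member and of 16.6 kcal/mol for the methoxycarbonyl member: 0.9 kcal/mol apart, and so too close to call.

The acetyl member's barrier stands at 19.6 kcal/mol and the methoxycarbonyl member's at 20.7 kcal/mol at ωB97M-V/def2-TZVP: the acetyl member has the lower one, by 1.1 kcal/mol.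

The acetyl member's barrier moves by +3.9 kcal/mol from B3LYP-D3(BJ)/def2-SVP to ωB97M-V/def2-TZVP, the methoxycarbonyl member's by +4.1 kcal/mol; with its sign, as the methoxycarbonyl member's barrier less the acetyl member's, the gap reads +0.9 kcal/mol and then +1.1 kcal/mol: a move of 0.2 kcal/mol.

Across 327 counted pairs of 313 reactions in this class, by size, the median move is 3.5 kcal/mol for a barrier and 0.4 kcal/mol for a gap, and eight gaps of ten move by 1.1 kcal/mol or less; the order that is called at B3LYP-D3(BJ)/def2-SVP, in 226 pairs, stands at ωB97M-V/def2-TZVP in 209, is turned round in 4 and is too close to call in 13; this pair is among those counted.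

If a further pair of this class is in question, what the gap is at B3LYP-D3(BJ)/def2-SVP serves as the estimate at ωB97M-V/def2-TZVP, and 1.1 kcal/mol is what eight of ten keep within; a single barrier is another matter: its median move, 3.5 kcal/mol, is at least twice the gap's, 0.4 kcal/mol; how true either level is lies outside these numbers.

The gap of this pair moves by 0.2 kcal/mol, which lies within the 1.1 kcal/mol of eight in ten; and an order that cannot be called at B3LYP-D3(BJ)/def2-SVP is called at ωB97M-V/def2-TZVP: the lower barrier is the acetyl member's.

How often such an estimate holds was counted on some computed cases of the class; for further cases it may hold less often.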